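`CCCc1c(O)nc2ccc(Cl)cc2c1[S@+:6]([O-])[CH:2]1[CH2:1][CH2:4][CH2:3][CH2:7][CH2:5]1`

Every bond stays in place through this step, and the configuration at the sulfoxide sulfur S6 stays as drawn on both sides: `CCCc1c(O)nc2ccc(Cl)cc2c1[S@+:6]([O-])[CH:2]1[CH2:1][CH2:4][CH2:3][CH2:7][CH2:5]1`. The energies and geometries were taken from a neural network potential, OrbMol v2. The drawing holds a quinoline core that bears a hydroxyl group, a propyl chain and a chlorine atom. S6 carries its oxygen and links that core to a saturated carbocycle. On the quinoline, S6 sits on the carbon next to the propyl-bearing carbon, and the hydroxyl group stands on the far side of the propyl chain. The moving part is the saturated ring C2-C5-C7-C3-C4-C1. The motion is a cyclohexane ring leaving its chair. Only C2 carries a substituent, the sulfinyl group attached through the S6-C2 bond. C1 and C5 flank C2, C3 lies across the ring from it, and C4 and C7 complete the ring; all five are plain methylene carbons.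

The drawing leaves several matters open. Does S6 stand axial or equatorial on C2 at the start? What form does the ring reach at the end of this step? How does its puckering amplitude change along the way? How high is the saddle point, and where does the end lie relative to the start?

In the chair, S6 on C2 is equatorial. From the chair the ring goes over to a boat-like form. The ring's puckering amplitude goes from 0.58 Å in the chair to 0.57 Å in the transition state and to 0.74 Å in the boat-like form.

The potential imitates ωB97M-V with def2-TZVPD. The energies follow the same path, from the chair through the saddle point to the boat-like form. Gas-phase electronic energy is meant, counted from the starting form. The ring makes a climb of 10.3 kcal/mol to the saddle point. The barrier is that of one starting conformer. The boat-like form then faces a return barrier of 4.6 kcal/mol. The end lies 5.7 kcal/mol above the start. The step stops before the other chair, which was left out.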